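What barrier does the calculation give for the step `[H]/[N:9]=[CH:6]/OC.C[CH2:2][CH:5](C)[NH2:8]>>[H]/[N:8]=[CH:5]/C.CO[CH:6]([NH2:9])[CH2:2]C`, and what is to be allowed for on a next step of its class?

In `[H]/[N:9]=[CH:6]/OC`, C6 carries a methoxy group and one hydrogen and is doubly bonded to N9, and N9 carries one hydrogen. In `C[CH2:2][CH:5](C)[NH2:8]`, a primary amine, C5 carries a methyl group, one hydrogen, the amino nitrogen N8 and the methylene carbon C2; C2 carries a terminal methyl group and two hydrogens, and N8 carries two hydrogens, H8 being one of them. The steps of its class are taken from two public data sets and computed anew: those in which the same pattern of bonds between the same elements forms, breaks and changes in order.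

All the species of the step are neutral as drawn. The ethyl fragment, C2 with its methyl group, passes from C5 to C6: C5-C2 breaks and C2-C6 forms. The hydrogen H8 passes from N8 to N9: N8-H8 breaks and H8-N9 forms. Two bonds thus form and two break. In the same step C5-N8 rises to a double bond and C6-N9 drops to a single bond. At the saddle point the reacting atoms form a ring of six atoms, running C2, C5, N8, H8, N9, C6 and back to C2. The products are `[H]/[N:8]=[CH:5]/C`, an imine in which C5 bears its methyl group and one hydrogen, and `C[CH2:2][CH:6]([NH2:9])OC`, in which C6 now bears the ethyl group through C2, an amino group that holds H8, the methoxy group and one hydrogen, four different groups on one carbon.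

Both barriers are electronic energies in the gas phase, counted from the separated molecules, on geometries from B3LYP-D3(BJ)/def2-SVP. From M06-2X/def2-TZVP to ωB97M-V/def2-TZVP this step's barrier goes from 86.6 kcal/mol to 88.2 kcal/mol: by +1.6 kcal/mol. The 88 steps of its class computed alike show +1.9 kcal/mol in the median for that change, eight of ten between +0.4 kcal/mol and +2.6 kcal/mol: this step lies inside that span. Add the class's median to a barrier at M06-2X/def2-TZVP: in eight of ten or more of these steps the sum lay within 1.5 kcal/mol of the barrier at ωB97M-V/def2-TZVP; on a next step of the class allow for as much. On this step itself 86.6 kcal/mol with the median added gives 88.5 kcal/mol, 0.3 kcal/mol from the 88.2 kcal/mol at ωB97M-V/def2-TZVP: within that allowance; taken as it is, the barrier at M06-2X/def2-TZVP misses that at ωB97M-V/def2-TZVP by 1.6 kcal/mol; this step is one of the 88 steps counted.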